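The forecaster saw the drawn structures, the changing bonds, the level and the medium, and it saw no number of the calculation. The reaction as drawn is `COC(=O)[C:1]1=[C:10](c2ccc(F)cc2)[N:6](C)[C:9](=[O:2])[C:8]1=[O:5]>>COC(=O)[C:1](/[C:10](c1ccc(F)cc1)=[N:6]/C)=[C:8]=[O:5].[C-:9]#[O+:2]`. The step drawn here, read from left to right, is a loss of carbon monoxide from a pyrrole-2,3-dione to an imidoylketene. The reactant holds a five-membered ring of C1, C10, N6, C9 and C8. C9 and C8 each carry a carbonyl oxygen, O2 and O5 respectively. N6 bears a methyl group, C10 bears a fluorophenyl ring, and C1 bears the methyl ester group. The two breaking bonds, N6-C9 and C9-C8, share the atom C9, and C9 leaves with O2 as carbon monoxide. An open chain remains. In that chain N6-C10 rises to a double bond, C8-C1 rises to a double bond, and C1-C10 drops to a single bond, while in the departing carbon monoxide C9-O2 rises to a triple bond. C8 ends up as the central carbon of a ketene, joined to C1 and O5. N6 keeps its methyl group and C10 keeps its fluorophenyl ring in the product.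

The forecaster reasoned that a bond between two electron-poor carbonyl carbons would be the weakest in the ring. It expected C9-C8 to be strongly stretched at the transition state. The forecaster judged that donation from the nitrogen lone pair would reinforce N6-C9 as an amide bond. That bond was expected to resist and to be only moderately elongated at the transition state. The forecaster thought that the barrier would come from giving up that strong amide bond. It reasoned that the delocalization of the ring would be lost before the new conjugation was fully built. The forecaster concluded that one bond largely broken and the other only partly broken would put the transition state in the central range.

The calculation opens with the energy of the step. Barriers are counted from the minimum at the reactant end of the path; unless something else is named they are given in enthalpy, in the gas phase, at ωB97M-V/def2-TZVP//B3LYP-D3(BJ)/def2-SVP. The path has a single stage. The step carries a reaction energy of 24.4 kcal/mol in enthalpy between the minima at the two ends of the path at ωB97M-V/def2-TZVP//B3LYP-D3(BJ)/def2-SVP in the gas phase. The height of the saddle point is the next question. On the geometries optimised at B3LYP-D3(BJ)/def2-SVP, the saddle point's and those of the minima on both sides, the barrier in enthalpy above the minimum at the reactant end of the path in the gas phase comes to 43.3 kcal/mol at B3LYP-D3(BJ)/def2-SVP, 41.5 kcal/mol at B3LYP/6-31G(d), 40.7 kcal/mol at B3LYP-D3(BJ)/6-31G(d), 38.0 kcal/mol at B3LYP-D3(BJ)/def2-TZVP and 40.1 kcal/mol at ωB97M-V/def2-TZVP. The blind forecast of 35.0 kcal/mol for the barrier in enthalpy above the minimum at the reactant end of the path at ωB97M-V/def2-TZVP//B3LYP-D3(BJ)/def2-SVP in the gas phase lies 5.1 kcal/mol under the calculated value.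

The calculation also places the saddle point and the reactant in continuum media. Going from the gas phase to a conductor-like polarizable continuum model of toluene at B3LYP-D3(BJ)/def2-SVP, in electronic energy, raises the barrier, counted from the reactant at its lowest located minimum, by 3.0 kcal/mol, and going from the gas phase to the SMD (solvation model based on density) continuum model of toluene at B3LYP-D3(BJ)/def2-SVP, in electronic energy, raises the barrier, counted from the reactant at its lowest located minimum, by 4.6 kcal/mol. A second pair of shifts concerns the other solvent. Going from the gas phase to a conductor-like polarizable continuum model of acetonitrile at B3LYP-D3(BJ)/def2-SVP, in electronic energy, raises the barrier, counted from the reactant at its lowest located minimum, by 5.5 kcal/mol, and going from the gas phase to the SMD (solvation model based on density) continuum model of acetonitrile at B3LYP-D3(BJ)/def2-SVP, in electronic energy, raises the barrier, counted from the reactant at its lowest located minimum, by 7.1 kcal/mol.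

The geometry of the saddle point now takes over from the energies. The ring bond at nitrogen shows N6-C9 measuring 1.40 Å at the reactant end of the path and N6-C9 measuring 2.11 Å at the transition state. The forecast of 1.70 Å for N6-C9 is 0.41 Å shorter than the calculated value. The bond between the two carbonyl carbons shows C9-C8 measuring 1.56 Å at the reactant end of the path and C9-C8 measuring 2.27 Å at the transition state. The forecast of 2.15 Å for C9-C8 is 0.12 Å shorter than the calculated value and counts as a hit.

How far have the bonds come at this point? By bond order is meant the Wiberg bond order in the IAO basis, by charge the IAO charge, at B3LYP-D3(BJ)/def2-SVP. The bond order of C9-C8 at the transition state, 0.24, is smaller than that of N6-C9, 0.30. The bonds of the remaining chain carry an N6-C10 bond order of 1.71 at the transition state, a C8-C1 bond order of 1.43 and a C1-C10 bond order of 1.08. The departing carbon monoxide unit has a C9-O2 bond order of 2.34, and the ketene end has a C8-O5 bond order of 2.04. The two breaking bonds have made 73% of their change in bond order on average, with a synchronicity of 1.00 at the transition state. As to the position of the saddle point along the path, the blind forecast that the transition state would be central does not hold: the transition state is late.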